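`Fc1ccc([C:6]#[N+:9][CH2-:7])cc1.COC(=O)OC[C:5]#[CH:3]>>COC(=O)OC[C:5]1=[CH:3][CH2:7][N:9]=[C:6]1c1ccc(F)cc1`

`Fc1ccc([C:6]#[N+:9][CH2-:7])cc1.c1cc(C[C:5]#[CH:3])co1>>Fc1ccc([C:6]2=[N:9][CH2:7][CH:3]=[C:5]2Cc2ccoc2)cc1`

One class holds both reactions shown: taken from left to right as drawn, either one is a 1,3-dipolar cycloaddition of a nitrile ylide to an alkyne.

In the methoxycarbonyloxy member and the 3-furyl member alike, the left-hand side holds one and the same nitrile ylide. Its chain runs from C6, which carries the para-fluorophenyl ring, through N9, with a formal positive charge, to C7, a methylene end with a formal negative charge; C6 and N9 are joined by a triple bond. Beside the ylide stands a terminal alkyne, whose C3 bears hydrogen and whose C5 bears a methylene carbon.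

The right-hand side of each member is a single molecule with a five-membered ring. Its ring atoms run from C6 to C5, C3, C7 and N9, and back to C6. C6-C5 forms and C7-C3 forms, and no bond is gone. C5-C3, triple on the left, is double on the right; the triple bond of the ylide is a double bond in the ring, and the formal charges are absent from the right-hand side.

One group is changed. The methylene carbon on C5 carries a methoxycarbonyloxy group, attached through oxygen, in the methoxycarbonyloxy member, and a 3-furyl group, attached through a ring carbon, in the 3-furyl member. On both sides of each reaction the group stands on this methylene carbon, one atom removed from C5, and so on no atom whose bonds change.

Reactants and products keep the structures optimised at B3LYP-D3(BJ)/def2-SVP, where their harmonic frequencies are computed as well; reaction energies are ranked with their signs, the more negative being the lower, and not ranked at 1.0 kcal/mol or less apart; right-hand side less left-hand side, taken between the separate, relaxed molecules of the two sides: that is either member's reaction energy; the reaction energies compared come from the single level B3LYP-D3(BJ)/def2-SVP, for the gas phase; in the free energies the temperature is 298.15 K and each molecule is an ideal gas at 1 atm; where two molecules become one, the free motion of two is traded for vibration in one, and the entropy so lost puts the reaction energy in free energy above the electronic one.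

In electronic energy, -95.0 kcal/mol is computed as the reaction energy of the methoxycarbonyloxy member, -92.2 kcal/mol as that of the 3-furyl member, so that the methoxycarbonyloxy member lies 2.8 kcal/mol lower.

For the reaction energy in free energy the calculation returns -75.0 kcal/mol for the methoxycarbonyloxy member and -72.7 kcal/mol for the 3-furyl member: the methoxycarbonyloxy member is lower in reaction energy by 2.3 kcal/mol.

Run the 3-furyl member's reaction forwards and the methoxycarbonyloxy member's backwards, on paper: the energy of that exchange is the 3-furyl member's reaction energy less the methoxycarbonyloxy member's.

The shifts from electronic energy to free energy are +20.0 kcal/mol (the methoxycarbonyloxy member) and +19.5 kcal/mol (the 3-furyl member); the difference reads +2.8 kcal/mol in electronic energy and +2.3 kcal/mol in free energy and so changes by 0.5 kcal/mol.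

The count for this class covers 175 pairs built from 187 reactions: the median shift of a reaction energy is 19.3 kcal/mol in size, the median change of a difference 0.4 kcal/mol; eight in ten differences change by 0.8 kcal/mol or less; ranking is possible in electronic energy for 99 pairs: in free energy the ranking comes out the same in 82, opposite in none, too close to call in 17; this pair is part of that count.

In the case of one more pair from this class, no correction is applied: the difference in electronic energy is taken over in free energy, and eight times out of ten that misses by 0.8 kcal/mol or less; the lower member stays the lower in 82 of 99 pairs that can be ranked; one reaction energy alone shifts by 19.3 kcal/mol in the median, at least double the 0.4 kcal/mol of a difference; the accuracy of the harmonic treatment is not what these counts test.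

This pair: a change of 0.5 kcal/mol in the difference, within the 0.8 kcal/mol that covers eight pairs in ten; in electronic energy as in free energy, the lower reaction energy belongs to the methoxycarbonyloxy member.

How often such an estimate holds was counted on some computed cases of the class; for further cases it may hold less often.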